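Take the groups on the reacting atoms first, in the reaction as drawn: `CC[C:2]#[N+:9][CH2-:3].COC[CH:1]=[CH2:7]>>CC[C:2]1=[N:9][CH2:3][C@@H:1](COC)[CH2:7]1`. The step drawn here, read from left to right, is a 1,3-dipolar cycloaddition of a nitrile ylide to an alkene.

What sits on the ylide? C2 carries an ethyl group, and that is its one substituent. The other end, C3, is a methylene carbon with two hydrogens and a formal negative charge. Between these two ends stands N9, with a formal positive charge, joined to C2 by a triple bond and to C3 by a single bond.

And the alkene? Its double bond joins C1 and C7. C7 is a terminal methylene carbon, with two hydrogens and nothing else. C1 has one hydrogen and a methoxymethyl group. The ether oxygen of that group stands one carbon away from C1, and a methyl group sits on its other side.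

Which bonds change? Two bonds form, each from carbon to carbon. C2-C7 joins the ethyl-bearing end of the ylide to the terminal carbon of the alkene. C3-C1 joins the methylene end of the ylide to the carbon with the methoxymethyl group. In the same step, C7-C1 drops to a single bond.

What is new in the product? It has a five-membered ring made of C2, N9, C3, C1 and C7, and its formal charges are gone. C2 bears the ethyl group and a double bond to N9. C1 bears one hydrogen and the methoxymethyl group, and it is a stereocentre with one configuration drawn.

Both barriers are electronic energies in the gas phase, counted from the separated molecules, on geometries from B3LYP-D3(BJ)/def2-SVP. This step's barrier is 6.1 kcal/mol at M06-2X/def2-TZVP and 6.0 kcal/mol at ωB97M-V/def2-TZVP: it moves by -0.1 kcal/mol. Of its class 104 steps are computed alike: for them that move has a median of -0.2 kcal/mol, and eight of ten lie between -0.5 kcal/mol and +0.1 kcal/mol: this step lies inside that span. The class's median move, -0.2 kcal/mol, is small: what counts on a next step of this class computed alike is the allowance: the barrier at M06-2X/def2-TZVP with the median added came within 0.3 kcal/mol of the barrier at ωB97M-V/def2-TZVP in eight of ten or more of these steps. For this step too the sum came within the allowance: 5.9 kcal/mol, 0.1 kcal/mol from its barrier at ωB97M-V/def2-TZVP; with nothing added the two barriers lie 0.1 kcal/mol apart; this step is one of the 104 steps counted.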